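`FC(F)(F)[CH2:9][CH2:4][O:1][CH:6]=[O:2]`

Reading the drawing: a trifluoromethyl group and one further hydrogen besides H9 sit on C9, two hydrogens and the ester oxygen O1 sit on C4, and a hydrogen sits on C6. The step as drawn: `FC(F)(F)[CH2:9][CH2:4][O:1][CH:6]=[O:2]>>[OH:2][CH:6]=[O:1].FC(F)(F)[CH:9]=[CH2:4]`. The step drawn here, read from left to right, is an ester pyrolysis (syn elimination of an acid from a carboxylic or carbonic ester). The left side is one molecule, `[O:2]=[CH:6][O:1][CH2:4][CH2:9]C(F)(F)F`, a formate ester whose alkyl chain ends in the trifluoromethyl group. The right side is two molecules: formic acid, `[O:1]=[CH:6][OH:2]`, and the alkene `[CH2:4]=[CH:9]C(F)(F)F`, with the trifluoromethyl group on C9. H9 passes from C9 to O2: H9-O2 is new on the product side, and H9-C9 is gone. C4-O1 is gone as well. C9-C4 rises to a double bond. O1-C6 rises to a double bond, and C6-O2 drops to a single bond. In the acid, O2 is the hydroxyl oxygen and O1 the carbonyl oxygen. The reacting atoms form a ring of six atoms at the transition state. The comparison is of electronic energies in the gas phase; the two levels differ in how the energy is computed, not in the structures: the geometries are those of B3LYP-D3(BJ)/def2-SVP; each reaction energy is taken between the separate, relaxed molecules of the two sides. For this step the calculation gives a reaction energy of 19.2 kcal/mol at B3LYP/def2-SVP and of 23.0 kcal/mol at B3LYP-D3(BJ)/def2-SVP: a shift of +3.8 kcal/mol. Over 220 counted steps of this class, the shift has its median at +4.8 kcal/mol; +3.9 kcal/mol to +6.5 kcal/mol holds eight of ten; this step is among those counted and lies under that span. For a further step in this class, its reaction energy at B3LYP/def2-SVP plus 4.8 kcal/mol stands for the one at B3LYP-D3(BJ)/def2-SVP; 1.7 kcal/mol is the margin (how far that span reaches from its median); it is the shift's spread that the margin measures: how near either level comes to the true value is another matter. Worked on this step, 19.2 kcal/mol plus 4.8 kcal/mol makes 24.0 kcal/mol, against 23.0 kcal/mol at B3LYP-D3(BJ)/def2-SVP; the two values lie 1.0 kcal/mol apart, inside the margin; a step beyond the span's end nearer the median can still lie inside the margin, which is the span's longer side.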